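`C[C:1](=[CH2:7])[C:3](c1ccc([N+](=O)[O-])cc1)=[N+:2]=[N-:8]`

C7-N8 is the bond to be made in `C[C:1](=[CH2:7])[C:3](c1ccc([N+](=O)[O-])cc1)=[N+:2]=[N-:8]>>C[C:1]1=[C:3](c2ccc([N+](=O)[O-])cc2)[N:2]=[N:8][CH2:7]1`, and no bond has to be broken outright.

As drawn, from left to right, this step is a 1,5-electrocyclisation of a vinyldiazo compound to a 3H-pyrazole.

What stands on the left? An open-chain diazo compound. C3 is the diazo carbon: it is double-bonded to N2, and N2 is double-bonded to the terminal N8. N2 bears a formal positive charge and N8 a formal negative one. C3 also carries a phenyl ring with a nitro group in the para position, and a single bond joins it to C1. C1 bears a methyl group and is double-bonded to C7, a methylene end.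

What stands on the right? A single five-membered ring, made of C1, C3, N2, N8 and C7. It holds one carbon-carbon double bond and one nitrogen-nitrogen double bond, and the formal charges on N2 and N8 are gone. The methylene carbon C7 now links C1 to N8.

Which bonds change beside the new one? C1-C3 rises to a double bond. C7-C1 drops to a single bond. The link between C3 and N2, drawn double on the left, is drawn single on the right.

What do the two atoms of the new bond carry? C7 bears two hydrogens and N8 bears none. The two ends of the open chain are joined, and C3 now has N2 and C1 as ring neighbours, with the aryl group outside the ring.

Both levels are run on one set of geometries, from B3LYP-D3(BJ)/def2-SVP; all energies are electronic energies in the gas phase; a reaction energy is the difference between the reactant and the product, each at its lowest located minimum.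

At B3LYP/def2-SVP this step's reaction energy is -10.6 kcal/mol; at B3LYP-D3(BJ)/def2-SVP it is -10.1 kcal/mol; the shift is +0.5 kcal/mol.

In this class, with 97 steps counted, the median shift is +0.4 kcal/mol and eight of ten fall between 0.0 kcal/mol and +0.7 kcal/mol; this step is among those counted and lies inside that span.

For a further step in this class, add 0.4 kcal/mol to its reaction energy at B3LYP/def2-SVP to estimate the one at B3LYP-D3(BJ)/def2-SVP, usually to within 0.4 kcal/mol (how far the span above reaches from its median); it is the shift's spread that the margin measures: how near either level comes to the true value is another matter.

For this step the rule yields -10.6 kcal/mol plus 0.4 kcal/mol, that is -10.2 kcal/mol, against -10.1 kcal/mol at B3LYP-D3(BJ)/def2-SVP, 0.1 kcal/mol away, inside the margin.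

How often such an estimate holds was counted on some computed cases of the class; for further cases it may hold less often.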